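The forecaster pictured a fragmentation through a closed loop of reacting atoms. I start from the same drawing, `C=[C:9](/[N:6]=[C:7](/N)[CH3:2])[CH3:8]>>C=[C:9]=[N:6][C:7](N)=[CH2:2].[CH4:8]`. The reactant is `C=C(C)/N=C(\C)N`. The products are `C=C=NC(=C)N` and methane, `C`.

I read off the bonds. H2 sits on the methyl carbon C2. C8 is the methyl carbon attached to C9. C2-H2 breaks. C8-C9 breaks. C8-H2 forms. The reacting atoms H2, C2, C7, N6, C9 and C8 form a ring of six atoms at the transition state. Methane leaves as a saturated molecule.

Now the forecast. The forecaster reasoned that losing an alkane this way should be hard, because the departing methyl group would keep no pi stabilisation. It reasoned that the carbon-carbon sigma bond to be cut would be a strong one. The forecaster thought that the methyl hydrogens next to the amidine carbon would be only weakly acidic. It thought that the cumulated product should be electronically worse off than the conjugated starting material. The amino group on C7 was expected to help by pushing electron density toward N6, though the forecaster judged this help to be slight. From all this the forecaster concluded that the climb should be a high one.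

On geometry, the forecaster expected the hydrogen to be roughly midway in its transfer, with a stretched bond from C2 to H2. It expected the bond from C8 to C9 to be stretched a long way, since methane would have to take shape. The forecaster argued that heavy-atom cleavage would dominate and that the reaction would be strongly endothermic, so the saddle point should come late.

I turn to the optimised structures and commit to geometry before energy. I begin with the hydrogen. The starting minimum has C2-H2 measuring 1.10 Å at the reactant end of the path. The saddle point has C2-H2 measuring 1.46 Å at the transition state. The forecast of 1.38 Å for C2-H2 is 0.08 Å shorter than the calculated value and counts as a hit. The hydrogen's other contact comes next, with C8-H2 measuring 1.35 Å.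

Next the carbon-carbon bond. The calculation finds C8-C9 measuring 1.51 Å at the reactant end of the path, and then C8-C9 measuring 2.18 Å at the transition state. For this length, the forecast of 2.15 Å for C8-C9 is 0.03 Å shorter than the calculated value and counts as a hit.

Now the energy. A convention is needed: what follows is electronic energy at ωB97M-V/def2-TZVP on geometries from B3LYP-D3(BJ)/def2-SVP in the gas phase wherever nothing else is named, with each barrier counted from the minimum at the reactant end of the path. Computed for this step is a barrier in electronic energy above the minimum at the reactant end of the path at ωB97M-V/def2-TZVP//B3LYP-D3(BJ)/def2-SVP in the gas phase that comes to 86.3 kcal/mol. On that height, the blind forecast of 65.0 kcal/mol for the barrier in electronic energy above the minimum at the reactant end of the path at ωB97M-V/def2-TZVP//B3LYP-D3(BJ)/def2-SVP in the gas phase lies 21.3 kcal/mol under the calculated value.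

How far along the path does the saddle point sit? One definition: by bond order is meant the Wiberg bond order in the IAO basis, by charge the IAO charge, at B3LYP-D3(BJ)/def2-SVP. Bond by bond, C8-H2 stands at 51% of its change in bond order at the transition state, and C2-H2 stands at 58% of its change in bond order. Also, C8-C9 stands at 63% of its change in bond order. Across them, the three forming and breaking bonds have made 57% of their change in bond order on average. As to position, the blind forecast that the transition state would be late does not hold: the saddle point is central.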